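Bonds to make and break, read off `CC1C[CH:5](C)[CH:8]1[OH:1].[NH:4]=[CH2:7]>>CC(C[CH:5](C)[CH2:7][NH2:4])[CH:8]=[O:1]`: C5-C7 and N4-H1 form, C5-C8 and O1-H1 break. The steps of its class are taken from two public data sets and computed anew: those in which the same pattern of bonds between the same elements forms, breaks and changes in order. Two changes of order come on top of those: C8-O1 rises to a double bond and C7-N4 drops to a single bond.

Now the partners. `CC1C[CH:5](C)[CH:8]1[OH:1]` is a cyclobutanol, a four-membered carbon ring with a hydroxyl group. Going round the ring: C8, C5, a methylene carbon, then an unlabelled methine carbon that closes back onto C8. C8 carries the hydroxyl oxygen O1 and one hydrogen, and O1 carries H1. C5 carries a methyl group and one hydrogen. The unlabelled methine carbon carries the other methyl group, so both ring neighbours of C8 bear a methyl group. The second partner, `[CH2:7]=[NH:4]`, is methanimine: C7 is a methylene end with two hydrogens, double-bonded to N4, which carries one hydrogen.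

So C5-C8 is a ring bond, and O1-H1 is the bond of the hydroxyl group. H1 passes from oxygen to nitrogen, and the imine carbon C7 goes onto C5. At the saddle point the reacting atoms form a ring of six atoms: C5, C7, N4, H1, O1 and C8.

In `CC([CH:8]=[O:1])C[CH:5](C)[CH2:7][NH2:4]` the four-membered ring is gone, leaving an open chain with an aldehyde at one end and a primary amine at the other. C8 is the aldehyde carbon, bearing O1 and one hydrogen. N4 bears the former H1 and its original hydrogen. C5 now bears C7 in place of C8.

The geometries come from B3LYP-D3(BJ)/def2-SVP; the barriers, electronic energies in the gas phase, count from the separated molecules. From B3LYP/def2-SVP to B3LYP-D3(BJ)/def2-SVP this step's barrier goes from 39.0 kcal/mol to 31.8 kcal/mol: by -7.2 kcal/mol. Over 130 steps of the class, computed alike, that change has a median of -6.7 kcal/mol; its middle eight tenths run from -8.1 kcal/mol to -5.5 kcal/mol: this step lies inside that span. A next step of this class computed alike: its barrier at B3LYP/def2-SVP plus the class's median, give or take 1.4 kcal/mol, is what to expect at B3LYP-D3(BJ)/def2-SVP: it held in eight of ten or more of these steps. For this step too the sum came within the allowance: 32.3 kcal/mol, 0.5 kcal/mol from its barrier at B3LYP-D3(BJ)/def2-SVP; with nothing added the two barriers lie 7.2 kcal/mol apart; this step is one of the 130 steps counted.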